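I look at the left side of `C[C:2]1=[C:8](F)[CH2:4][C:9](=O)[O:3][CH2:1]1>>C[C:2]([C:8](F)=[CH2:4])=[CH2:1].O=[C:9]=[O:3]`. The ring has six atoms: C1, C2, C8, C4, C9 and O3. C2 carries a methyl group and is double-bonded to C8. C8 carries the fluorine. C4 is a methylene group between C8 and the carbonyl carbon C9. O3 is the ring oxygen, joined to C9 and to the methylene carbon C1, and C1 is joined back to C2.

Now the right side. C4-C9 breaks. C1-O3 breaks. C4-C8 rises to a double bond. C2-C1 rises to a double bond. O3-C9 rises to a double bond. C8-C2 drops to a single bond. So C9 and O3 leave with the carbonyl oxygen as `O=C=O`, and the four remaining chain carbons make the diene `C=C(C)C(=C)F`.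

As drawn, from left to right, this step is a retro-hetero-Diels-Alder loss of carbon dioxide from a 3,6-dihydro-2-pyranone to a diene.

I fix the structures now. The saddle point and the minima on both sides were optimised at B3LYP-D3(BJ)/def2-SVP. Every other level is a single point on those structures. How high is the barrier at each level? What is the reaction energy at each? How far does each barrier stand from the one at the level of the geometries?

Unless something else is named, an energy here is an electronic energy at B3LYP-D3(BJ)/def2-SVP in the gas phase, and a barrier is counted from the reactant at its lowest located minimum. The calculation gives a barrier in electronic energy above the reactant at its lowest located minimum at B3LYP-D3(BJ)/def2-SVP in the gas phase that comes to 38.5 kcal/mol. For the whole change I have a reaction energy in electronic energy between the separate, relaxed molecules of the two sides at B3LYP-D3(BJ)/def2-SVP in the gas phase that comes to 1.7 kcal/mol.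

I change the basis set alone. The saddle point now has a barrier in electronic energy above the reactant at its lowest located minimum at B3LYP-D3(BJ)/6-31G(d)//B3LYP-D3(BJ)/def2-SVP in the gas phase that comes to 37.2 kcal/mol. Beside it stands a reaction energy in electronic energy between the separate, relaxed molecules of the two sides at B3LYP-D3(BJ)/6-31G(d)//B3LYP-D3(BJ)/def2-SVP in the gas phase that comes to 2.7 kcal/mol. Going from B3LYP-D3(BJ)/def2-SVP to B3LYP-D3(BJ)/6-31G(d)//B3LYP-D3(BJ)/def2-SVP, in electronic energy in the gas phase, lowers the barrier, counted from the reactant at its lowest located minimum, by 1.3 kcal/mol.

Next I change the functional and keep that basis set. Here I get a barrier in electronic energy above the reactant at its lowest located minimum at M06-2X/6-31G(d)//B3LYP-D3(BJ)/def2-SVP in the gas phase that comes to 46.5 kcal/mol. For the whole change there is a reaction energy in electronic energy between the separate, relaxed molecules of the two sides at M06-2X/6-31G(d)//B3LYP-D3(BJ)/def2-SVP in the gas phase that comes to 6.4 kcal/mol. Going from B3LYP-D3(BJ)/def2-SVP to M06-2X/6-31G(d)//B3LYP-D3(BJ)/def2-SVP, in electronic energy in the gas phase, raises the barrier, counted from the reactant at its lowest located minimum, by 7.9 kcal/mol.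

I move to a third functional, back on the original basis set. This calculation gives a barrier in electronic energy above the reactant at its lowest located minimum at ωB97X-D/def2-SVP//B3LYP-D3(BJ)/def2-SVP in the gas phase that comes to 45.5 kcal/mol. With it comes a reaction energy in electronic energy between the separate, relaxed molecules of the two sides at ωB97X-D/def2-SVP//B3LYP-D3(BJ)/def2-SVP in the gas phase that comes to 5.5 kcal/mol. Going from B3LYP-D3(BJ)/def2-SVP to ωB97X-D/def2-SVP//B3LYP-D3(BJ)/def2-SVP, in electronic energy in the gas phase, raises the barrier, counted from the reactant at its lowest located minimum, by 6.9 kcal/mol.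

I keep this functional and change the basis set once more. Now I have a barrier in electronic energy above the reactant at its lowest located minimum at ωB97X-D/def2-TZVP//B3LYP-D3(BJ)/def2-SVP in the gas phase that comes to 42.7 kcal/mol. The two sides give a reaction energy in electronic energy between the separate, relaxed molecules of the two sides at ωB97X-D/def2-TZVP//B3LYP-D3(BJ)/def2-SVP in the gas phase that comes to -0.4 kcal/mol. Going from B3LYP-D3(BJ)/def2-SVP to ωB97X-D/def2-TZVP//B3LYP-D3(BJ)/def2-SVP, in electronic energy in the gas phase, raises the barrier, counted from the reactant at its lowest located minimum, by 4.2 kcal/mol.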